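`C[C:8](=O)[N:2](C)/[C:3](C)=[N:5]/c1cccc([N+](=O)[O-])c1`

Note to self: in this step C8-N5 forms and C8-N2 breaks, and the drawing to keep in view is `C[C:8](=O)[N:2](C)/[C:3](C)=[N:5]/c1cccc([N+](=O)[O-])c1>>C[C:8](=O)[N:5](c1cccc([N+](=O)[O-])c1)/[C:3](C)=[N:2]/C`.

Reading the left side: the acetyl group, with C8 as its carbonyl carbon, sits on N2, and N2 also carries a methyl group. N5 carries the aryl ring, which has a nitro group meta to the nitrogen. C3 has a methyl group and is bonded to both nitrogens. On the right the acetyl group sits on N5. C8 keeps its methyl and its oxygen throughout the drawing. C3 keeps its methyl and both nitrogens, but the double bond changes place: N2-C3 rises to a double bond and C3-N5 drops to a single bond. The step drawn here, read from left to right, is a 1,3-shift of an acyl group between the two nitrogens of an amidine.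

The saddle point and the minima on both sides were optimised at B3LYP-D3(BJ)/def2-SVP. Every other level in these notes is a single point on those geometries. Two things to pin down for this one saddle point. How high is the barrier to carrying the acetyl group across? And how much does that number differ from one level to the next?

For everything that follows, the level is B3LYP-D3(BJ)/def2-SVP in the gas phase and the energies are given in electronic energy, unless something else is named; a barrier is counted from the reactant at its lowest located minimum.

Shifts come first, one change at a time, starting with the functional. Going from B3LYP-D3(BJ)/def2-SVP to PBE0-D3(BJ)/def2-SVP//B3LYP-D3(BJ)/def2-SVP, in electronic energy in the gas phase, lowers the barrier, counted from the reactant at its lowest located minimum, by 1.7 kcal/mol. Now the basis set changes as well. Going from B3LYP-D3(BJ)/def2-SVP to PBE0-D3(BJ)/def2-TZVP//B3LYP-D3(BJ)/def2-SVP, in electronic energy in the gas phase, lowers the barrier, counted from the reactant at its lowest located minimum, by 1.4 kcal/mol.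

Now the barriers themselves, in the same order of levels. To get the acetyl group from N2 over to N5, the molecule has to pass a barrier in electronic energy above the reactant at its lowest located minimum at B3LYP-D3(BJ)/def2-SVP in the gas phase that comes to 29.8 kcal/mol. Next in the row stands a barrier in electronic energy above the reactant at its lowest located minimum at PBE0-D3(BJ)/def2-SVP//B3LYP-D3(BJ)/def2-SVP in the gas phase that comes to 28.1 kcal/mol. The row closes with a barrier in electronic energy above the reactant at its lowest located minimum at PBE0-D3(BJ)/def2-TZVP//B3LYP-D3(BJ)/def2-SVP in the gas phase that comes to 28.4 kcal/mol.

One question remains: how do the two sides of the drawing stand relative to each other, the acetyl group on N2 against the acetyl group on N5? For this pair of isomers the calculation has a 6.6 kcal/mol reaction energy in electronic energy between the separate, relaxed molecules of the two sides at B3LYP-D3(BJ)/def2-SVP in the gas phase. The next entry is a 7.2 kcal/mol reaction energy in electronic energy between the separate, relaxed molecules of the two sides at PBE0-D3(BJ)/def2-SVP//B3LYP-D3(BJ)/def2-SVP in the gas phase. Closing this row too is a 6.6 kcal/mol reaction energy in electronic energy between the separate, relaxed molecules of the two sides at PBE0-D3(BJ)/def2-TZVP//B3LYP-D3(BJ)/def2-SVP in the gas phase.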